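In `[H]/N=C(/O)[CH2:1][CH:2](C=O)[NH2:4]>>O=C[C-:2]=[NH2+:4].[H]/N=C(/O)[CH3:1]`, C1-H2 forms, C2-H2 breaks and C2-C1 breaks. Sorted by what happens to the bonds, this step stands with steps that start from one molecule, from two public data sets, recomputed alike, in which likewise a carbon-hydrogen bond forms, a carbon-carbon bond breaks, a carbon-hydrogen bond breaks and a carbon-nitrogen single bond becomes a double bond. Membership goes by the changing bonds and by which of them share an atom, not by what else the molecule bears; the largest member has 10 non-hydrogen atoms. The reactant is a single open-chain molecule with no formal charge. C1 is a methylene carbon; its other carbon neighbour bears a hydroxyl group and a double bond to an imine nitrogen, which carries one hydrogen. C2, the adjacent carbon, bears H2, a formyl group and the amino nitrogen N4, which carries two hydrogens. H2 passes between the two labelled carbons, and the chain parts at C2-C1, so one molecule gives two. C2-N4 rises to a double bond. C1 ends as the methyl carbon of `[H]/N=C(\[CH3:1])O`, with the former H2 as its third hydrogen. In `[NH2+:4]=[C-:2]C=O`, C2 bears the formyl group and N4 alone and has a formal negative charge, while N4 carries a formal positive charge. At the saddle point, C1, C2 and H2 form a three-membered ring, and N4 lies outside it. On geometries from B3LYP-D3(BJ)/def2-SVP throughout: electronic energies in the gas phase, with barriers from the minimum at the reactant end of the path. From M06-2X/def2-TZVP to ωB97M-V/def2-TZVP this step's barrier goes from 69.7 kcal/mol to 70.1 kcal/mol: by +0.4 kcal/mol. Over 94 steps of the class, computed alike, that change has a median of -0.3 kcal/mol; its middle eight tenths run from -1.1 kcal/mol to +1.1 kcal/mol: this step lies inside that span. In the median the class hardly moves, by -0.3 kcal/mol: what matters is the allowance; for a next step of this class computed alike, add the class's median to its barrier at M06-2X/def2-TZVP and allow 1.4 kcal/mol either way for the barrier at ωB97M-V/def2-TZVP: in the class itself that held for eight of ten or more of the steps. With nothing added this step's barriers at M06-2X/def2-TZVP and at ωB97M-V/def2-TZVP lie 0.4 kcal/mol apart; the class's median added gives a sum of 69.4 kcal/mol, 0.7 kcal/mol away: within the allowance; here the barrier at M06-2X/def2-TZVP taken as it is lies nearer than the sum. This step is itself among the 94 steps counted.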